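`C/[N:1]=[C:4](C)/[CH:3]=[C:2](/C(=O)C(F)(F)F)[CH3:9]`

As drawn, the nitrogen N1 carries a methyl group and is double-bonded to C4, which bears a methyl group of its own. C4 is joined to C3, and C3 is double-bonded to C2. C2 carries the trifluoroacetyl group and also the methyl carbon C9, which holds H9. The reaction as drawn is `C/[N:1]=[C:4](C)/[CH:3]=[C:2](/C(=O)C(F)(F)F)[CH3:9]>>C[NH:1]/[C:4](C)=[CH:3]\[C:2](C(=O)C(F)(F)F)=[CH2:9]`. The step drawn here, read from left to right, is a [1,5] sigmatropic shift of hydrogen from a methyl group, cis to the imine carbon and facing the lone pair of nitrogen, to the nitrogen of a 1-azadiene, giving a dienamine. H9-N1 forms and H9-C9 breaks. In the drawn structures, C4-N1 drops to a single bond, C3-C4 rises to a double bond, C2-C3 drops to a single bond and C9-C2 rises to a double bond.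

From these structures, the forecaster reasoned that the trifluoroacetyl group on C2 would make H9 acidic. The forecaster thought that nitrogen would accept a proton better than a carbon terminus, so it expected a barrier below that of an all-carbon shift. It argued that the partial bonds at both ends of the migrating hydrogen should still cost energy. The forecaster judged that the barrier would result from the balance of these effects. The forecaster reasoned that the pi system would reorganize as a single electronic event, so the step should run in one stage through a single transition state. The forecaster argued that the two bonds to H9 should change together, with neither clearly preceding the other. It concluded that the transition state would sit in a central position between reactant and product.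

The setting, unless another is named: electronic energy, B3LYP-D3(BJ)/def2-SVP, the gas phase, with a barrier measured from the minimum at the reactant end of the path. Bond orders are Wiberg bond orders in the IAO basis and charges are IAO charges. Following the bonds from the reactant end, the blind forecast that the path would run in one stage holds: along the path the bonds change in one stage. Where does the transition state lie? The transition state lies at 45% of the stretch of the path in which the bonds change. The blind forecast that the transition state would be central holds: early or late is judged here by the bond orders: on average the two forming and breaking bonds have come 51% of their way at the transition state (early under 40%, late over 60%), which makes it central; the place on the way, in per cent of the stretch, is a second measure.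

How high is this saddle point? The calculation gives a barrier of 28.3 kcal/mol above the minimum at the reactant end of the path, in electronic energy at ωB97M-V/def2-TZVP//B3LYP-D3(BJ)/def2-SVP in the gas phase. On the path itself the figure is a barrier of 23.8 kcal/mol above the minimum at the reactant end of the path, in electronic energy at B3LYP-D3(BJ)/def2-SVP in the gas phase. The blind forecast of 30.0 kcal/mol for the barrier in electronic energy above the minimum at the reactant end of the path at B3LYP-D3(BJ)/def2-SVP in the gas phase proved 6.2 kcal/mol too high.

In what sequence do H9-N1 and H9-C9 change? H9-N1 reaches half of its change at 45% of the stretch of the path in which the bonds change, and H9-C9 reaches half of its change at 44% of that stretch. The blind forecast that the two bonds would change together along the path is left without a verdict here.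

Turning to H9 and its two partners, N1 and C9, the point at 48% of the stretch of the path in which the bonds change has an electronic energy at B3LYP-D3(BJ)/def2-SVP in the gas phase of 23.5 kcal/mol above the minimum at the reactant end of the path, with 1.27 Å for H9-N1 (bond order 0.50), 1.43 Å for H9-C9 (0.38). For the same atoms H9, N1 and C9, the point at 97% of that stretch has an energy of 8.3 kcal/mol, with 1.02 Å for H9-N1 (bond order 0.83), 1.90 Å for H9-C9 (0.06). From the point at 97% of that stretch the energy has 6.1 kcal/mol yet to fall to the minimum at the product end of the path. The step has a 2.2 kcal/mol reaction energy between the minima at the two ends of the path, in electronic energy at B3LYP-D3(BJ)/def2-SVP in the gas phase.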